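On seeing `[CH2:4]=[NH+:3][CH2-:9].Clc1ccc(C[C:5]#[CH:8])cc1>>Clc1ccc(C[C:5]2=[CH:8][CH2:4][NH:3][CH2:9]2)cc1`, the forecaster reasoned that an ylide with no substituents would be an exceptionally reactive dipole.

The step drawn here, read from left to right, is a 1,3-dipolar cycloaddition of an azomethine ylide to an alkyne. Partner A is `[CH2:4]=[NH+:3][CH2-:9]`, which bears N3, C4 and C9, and partner B is `[CH:8]#[C:5]Cc1ccc(Cl)cc1`, which bears C5 and C8.

Which atoms have to meet? Two bonds form, C4-C8 and C9-C5. C4 and C9 are the two end carbons of the ylide, with N3 between them. C5 and C8 are the two carbons of the triple bond: C8 is the terminal one and bears a hydrogen, and C5 bears the methylene group that leads to the chlorinated benzene ring. The product holds a ring of five atoms with one nitrogen in it. A double bond joins C5 and C8 in that product, and the C4-N3 double bond of the ylide has become a single bond.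

How high should the climb be? The forecaster judged the alkyne to be only weakly activated, since the arylmethyl group on C5 would neither donate strongly nor withdraw strongly. It reasoned that the filled orbital of the dipole would meet the empty orbital of the alkyne. It assumed that the free energy of activation would come mainly from the translational and rotational freedom lost when two molecules combine.

Where should the two new bonds stand at the saddle point? The forecaster reasoned that C8 would carry the larger coefficient of the empty alkyne orbital and that C4 would therefore come closer to it. It reasoned that the arylmethyl group on C5 would keep C9 further away. The forecaster concluded that the saddle point would be reached with both forming bonds still long. It expected an early transition state.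

Which pair of frontier orbitals stands closest in the calculation? Partner A has the HOMO of partner A at -4.3 eV at B3LYP-D3(BJ)/def2-SVP, and partner B has the LUMO of partner B at -0.7 eV at B3LYP-D3(BJ)/def2-SVP. In the opposite pairing, partner B has the HOMO of partner B at -6.6 eV at B3LYP-D3(BJ)/def2-SVP, and partner A has the LUMO of partner A at 0.1 eV at B3LYP-D3(BJ)/def2-SVP. The gap from the HOMO of partner B to the LUMO of partner A at B3LYP-D3(BJ)/def2-SVP, 6.7 eV, is larger than the gap from the HOMO of partner A to the LUMO of partner B at B3LYP-D3(BJ)/def2-SVP, 3.6 eV.

Does a saddle point join the two sides? The optimised structure has a single imaginary frequency of 305i cm-1, and its reacting atoms form a ring of five atoms. The path has a single stage.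

Now the height of that saddle point. Unless something else is named, barriers are counted from the separated molecules and given in free energy (harmonic, 1 M), in the gas phase, at B3LYP-D3(BJ)/def2-TZVP//B3LYP-D3(BJ)/def2-SVP. Keeping the structures of the saddle point and of the minima on both sides as B3LYP-D3(BJ)/def2-SVP gave them, the barrier in free energy (harmonic, 1 M) above the separated molecules in the gas phase is 9.6 kcal/mol at B3LYP-D3(BJ)/def2-SVP, 15.2 kcal/mol at B3LYP/6-31G(d), 8.4 kcal/mol at PBE0-D3(BJ)/def2-SVP, 11.5 kcal/mol at ωB97M-V/def2-TZVP and 11.7 kcal/mol at B3LYP-D3(BJ)/def2-TZVP. The blind forecast of 14.0 kcal/mol for the barrier in free energy (harmonic, 1 M) above the separated molecules at B3LYP-D3(BJ)/def2-TZVP//B3LYP-D3(BJ)/def2-SVP in the gas phase came out 2.3 kcal/mol too high.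

What separates the two ends of the step once the ring has closed? The calculation assigns it a reaction energy of -62.7 kcal/mol at B3LYP-D3(BJ)/def2-TZVP//B3LYP-D3(BJ)/def2-SVP in the gas phase, in free energy (harmonic, 1 M), between the separate, relaxed molecules of the two sides.

And what does a surrounding continuum do to the climb? Two media can be set side by side here. Going from the gas phase to the SMD (solvation model based on density) continuum model of acetonitrile at B3LYP-D3(BJ)/def2-SVP, in electronic energy, raises the barrier, counted from the separated molecules, by 1.8 kcal/mol. Going from the gas phase to the SMD (solvation model based on density) continuum model of toluene at B3LYP-D3(BJ)/def2-SVP, in electronic energy, moves the barrier, counted from the separated molecules, by 0.9 kcal/mol: the two values count as about the same.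

How wide are the gaps that the new bonds must close? Between the first pair of atoms, the optimised structure has a C4-C8 distance of 2.51 Å at the transition state. The forecast of 2.25 Å for C4-C8 came out 0.26 Å too short. Between the second pair, the same structure has a C9-C5 distance of 2.50 Å. The forecast of 2.45 Å for C9-C5 came out 0.05 Å too short, which counts as a hit. The path ends with a C4-C8 distance of 1.51 Å at the product end of the path and a C9-C5 distance of 1.52 Å.

What has happened to the electrons at the saddle point? Charges and bond orders answer that, and bond orders are Wiberg bond orders in the IAO basis and charges are IAO charges, at B3LYP-D3(BJ)/def2-SVP. Between the partners, partner A has given up 0.13 e of charge at the transition state, and partner B has taken up 0.13 e of charge at the transition state. At C4 the path starts from a charge of -0.36 e on C4 at the reactant end of the path and reaches a charge of -0.30 e on C4 at the transition state. At C9 it starts from a charge of -0.39 e on C9 at the reactant end of the path and reaches a charge of -0.31 e on C9 at the transition state.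

The last question is how far the bonds have come. At the saddle point the structure shows a bond order of 0.21 for C4-C8 and a bond order of 0.20 for C9-C5. Inside the partners, the old bonds stand at a bond order of 1.36 for C4-N3, a bond order of 1.36 for N3-C9 and a bond order of 2.65 for C8-C5. The two forming bonds have made 20% of their change in bond order on average. C4-C8 and C9-C5 are about equally far along at the transition state, with a synchronicity of 0.98 at the transition state. In the motion across the saddle point, of the stretching of the two forming bonds in the imaginary mode, C4-C8 makes up 49%. As for the look of the transition state, the blind forecast that the transition state would be early holds: the transition state is early.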